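The diene `CC/[CH:2]=[CH:5]/[CH:4]=[CH2:6]` carries an ethyl group on C2, at one end of its chain of four unsaturated carbons. The other end, C6, is a bare methylene group, and the inner carbons C5 and C4 each bear a single hydrogen. The ethyl group is the one feature that tells the two ends of the diene apart. The dienophile `O=C1NC(=O)[CH:7]=[CH:1]1` is a ring of five atoms: C1, C7, two carbonyl carbons and a nitrogen that bears a hydrogen. Each of C1 and C7 is bonded to one of the carbonyl groups.

Which bonds must change? The reaction as drawn is `CC/[CH:2]=[CH:5]/[CH:4]=[CH2:6].O=C1NC(=O)[CH:7]=[CH:1]1>>CC[C@@H:2]1[CH:5]=[CH:4][CH2:6][C@@H:1]2C(=O)NC(=O)[C@H:7]12`. Two bonds form, C6-C1 and C2-C7, and the reacting atoms make a ring of six atoms at the transition state. By bond order is meant the Wiberg bond order in the IAO basis, by charge the IAO charge, at B3LYP-D3(BJ)/def2-SVP. Of the existing bonds, C5-C2, C6-C4 and C1-C7 each drop to a single bond, and C4-C5 rises to a double bond. The new ring keeps one double bond, between C4 and C5, and it shares the C1-C7 bond with the ring of five atoms.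

By which names do the paths go, if the bonds are the same? They are the endo path and the exo path. On the endo path the rest of the dienophile's ring, the ring that holds C1 and C7, points towards the diene's two inner carbons, C4 and C5; on the exo path it points away from them. The endo path ends in `CC[C@@H:2]1[CH:5]=[CH:4][CH2:6][C@@H:1]2C(=O)NC(=O)[C@@H:7]21` and the exo path in `CC[C@H:2]1[CH:5]=[CH:4][CH2:6][C@@H:1]2C(=O)NC(=O)[C@H:7]12`. These two products differ in the configuration at C2, the carbon that bears the ethyl group.

What should the structures alone lead one to expect? The forecaster reasoned that the rigid ring would hold both carbonyl groups beneath C4 and C5 on the endo path. It thought that this stacked arrangement would give a stabilising contact that the exo path would lack. The forecaster expected a small cost from a contact between the ethyl group and a carbonyl group on the endo path. It judged that the stabilising contact should outweigh that cost. The forecaster expected that the endo path would have the lower barrier, and it guessed a size for the gap.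

The level is ωB97M-V/def2-TZVP//B3LYP-D3(BJ)/def2-SVP in the gas phase, the energies are given in electronic energy and a barrier is counted from the separated molecules, unless something else is named. On the heights of the barriers, the blind forecast that the endo path would have the lower barrier holds: the barrier in electronic energy above the separated molecules at ωB97M-V/def2-TZVP//B3LYP-D3(BJ)/def2-SVP in the gas phase on the endo path, 10.8 kcal/mol, is lower than that on the exo path, 13.1 kcal/mol. The blind forecast of 2.0 kcal/mol for the gap by which the endo path would lie below the other, both barriers taken in electronic energy above the separated molecules at ωB97M-V/def2-TZVP//B3LYP-D3(BJ)/def2-SVP in the gas phase, came out 0.3 kcal/mol too small, which counts as a hit.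

Set side by side, the barrier in electronic energy above the separated molecules at ωB97M-V/def2-TZVP//B3LYP-D3(BJ)/def2-SVP in the gas phase of the endo path lies 2.3 kcal/mol below that of the exo path. The endo path is favoured over the exo path, of the paths computed.

What do the two saddle points look like? The optimised structures give the lengths of the two forming bonds. C6-C1 at the endo transition state, 2.18 Å, is shorter than C2-C7, 2.39 Å. C6-C1 at the exo transition state, 2.21 Å, is shorter than C2-C7, 2.35 Å. Comparing one bond across the two paths, C2-C7 at the endo transition state, 2.39 Å, is longer than that bond at the exo transition state, 2.35 Å. How far along the path do these structures stand? The transition state is early in both paths.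

Looking at the atoms that make the new bonds, the two paths are about the same in the charge on C6, the charge on C2, the charge on C1 and the charge on C7, all at the transition state. At the other end of each path stand the two products, and the reaction energy in electronic energy between the separate, relaxed molecules of the two sides at ωB97M-V/def2-TZVP//B3LYP-D3(BJ)/def2-SVP in the gas phase on the exo path, -47.5 kcal/mol, and that on the endo path, -48.3 kcal/mol, are about the same. The same two transition states can also be scored with the method that produced their geometries, and there the barrier in electronic energy above the separated molecules at B3LYP-D3(BJ)/def2-SVP in the gas phase on the exo path, 6.2 kcal/mol, is higher than that on the endo path, 3.6 kcal/mol.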